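`[H]/[C-:9]=[N+:1](\C)[C:7]#N`

C9-C7 has to be made and N1-C7 has to be broken in `[H]/[C-:9]=[N+:1](\C)[C:7]#N>>C/[N:1]=[CH:9]/[C:7]#N`. Sorted by what happens to the bonds, this step stands with steps that start from one molecule, from a public data set, recomputed alike, in which likewise a carbon-carbon bond forms and a carbon-nitrogen bond breaks. Of a structure only the changing bonds, and which of them have an atom in common, decide on membership; 10 non-hydrogen atoms is the largest member's size. The reactant is a small open chain of five non-hydrogen atoms. Its centre is N1, which carries a formal positive charge and has three neighbours: a methyl group, C7 and C9. C9 is joined to N1 by a double bond, and it carries one hydrogen and a formal negative charge. The two formal charges sit on neighbouring atoms and cancel, and the molecule as a whole is neutral. C7 is the carbon of the cyano group, singly bonded to N1 and triple-bonded to its own nitrogen. Reactant and product are isomers: nothing comes in from outside, and the cyano group has to pass from N1 over to its neighbour C9, with C7 as the atom that changes partners. At the saddle point, the reacting atoms C9, N1 and C7 form a ring of three atoms. New in the product is the C9-C7 bond: C9 now bears the cyano group beside its hydrogen, N1 bears the methyl group, and both formal charges are gone. The product is an imine with the cyano group on its carbon. On geometries from B3LYP-D3(BJ)/def2-SVP throughout: electronic energies in the gas phase, with barriers from the minimum at the reactant end of the path. Between B3LYP-D3(BJ)/def2-SVP and ωB97M-V/def2-TZVP this step's barrier moves by +3.8 kcal/mol: from 35.0 kcal/mol to 38.8 kcal/mol. That move has a median of +0.3 kcal/mol in its class (155 steps computed alike) and runs from -5.1 kcal/mol to +6.3 kcal/mol in eight of ten: this step lies inside that span. A small median move, +0.3 kcal/mol: the allowance is what to mind; take the barrier at B3LYP-D3(BJ)/def2-SVP of a next step computed alike and add the median of its class; the barrier at ωB97M-V/def2-TZVP should lie within 6.0 kcal/mol of that: eight of ten or more of the counted steps lay inside. If nothing is added, this step's barrier at B3LYP-D3(BJ)/def2-SVP is 3.8 kcal/mol off the one at ωB97M-V/def2-TZVP; adding the median gives 35.3 kcal/mol and leaves 3.5 kcal/mol: within the allowance. The 155 steps counted include this step.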